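`C[N+:6](=[CH2:4])[N-:8]C(=O)C(F)(F)F.C1CC1[C:9]#[CH:2]`

C4-C9 and N8-C2 are the bonds to be made in `C[N+:6](=[CH2:4])[N-:8]C(=O)C(F)(F)F.C1CC1[C:9]#[CH:2]>>C[N:6]1[CH2:4][C:9](C2CC2)=[CH:2][N:8]1C(=O)C(F)(F)F`. The drawing shows no bond broken outright: C4-N6 drops to a single bond, and the triple bond C9-C2 becomes a double bond. The step drawn here, read from left to right, is a 1,3-dipolar cycloaddition of an azomethine imine to an alkyne.

What is the azomethine imine here? It is `C[N+:6](=[CH2:4])[N-:8]C(=O)C(F)(F)F`, a chain of C4, N6 and N8. N6 carries the positive formal charge and a methyl group, and it is double-bonded to C4, a methylene end with two hydrogens. N8 carries the negative formal charge and a trifluoroacetyl group, attached through its carbonyl carbon.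

What is the alkyne? It is `C1CC1[C:9]#[CH:2]`, with a terminal triple bond. C2 carries one hydrogen. C9 carries a cyclopropyl group, a three-membered ring of carbons.

Which end meets which? The methylene carbon C4 bonds to C9, the alkyne carbon with the cyclopropyl group. The acylated nitrogen N8 bonds to C2, the alkyne carbon with the hydrogen.

What is new in the product? `C[N:6]1[CH2:4][C:9](C2CC2)=[CH:2][N:8]1C(=O)C(F)(F)F` has a five-membered ring made of C4, C9, C2, N8 and N6, and the formal charges are gone. C4 is now a ring methylene joined to C9, and C2 keeps its hydrogen while gaining its bond to N8.

Geometries from B3LYP-D3(BJ)/def2-SVP; on them electronic energies in the gas phase, barriers from the separated molecules. The barrier of this step: 14.8 kcal/mol at M06-2X/def2-TZVP; 13.7 kcal/mol at ωB97M-V/def2-TZVP; the move, -1.1 kcal/mol. Computed alike, 392 steps of its class show a median move of -1.1 kcal/mol; the middle eight tenths reach from -1.6 kcal/mol to -0.5 kcal/mol: this step lies inside that span. The ωB97M-V/def2-TZVP barrier of a next step computed alike is estimated from its M06-2X/def2-TZVP barrier by adding the class's median, and 0.6 kcal/mol is the allowance: of the steps counted, eight of ten or more bear that out. By themselves this step's two barriers differ by 1.1 kcal/mol; once the median is added the distance is 0.0 kcal/mol (the sum: 13.7 kcal/mol): within the allowance. This step is itself among the 392 steps counted.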